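Take the reaction as drawn: `O=[N+]([O-])c1cccc(=[S:9])[nH:5]1.[OH2:8]>>O=[N+]([O-])c1cccc([SH:9])[n:5]1.[OH2:8]`. On the left, ring atom N5 carries H5. One ring neighbour of N5 bears the nitro group; the other is double-bonded to S9. The water molecule brings O8 with H8. On the right, S9 holds the former H8, O8 holds the former H5, and N5 carries no hydrogen.

As drawn, from left to right, this step is a tautomerisation by a 1,3-proton shift over one relay molecule.

Which bonds change? Two bonds form, H5-O8 and S9-H8, and two break, H5-N5 and O8-H8.

How high is the saddle point of this step, and is that height a single number? Barriers are counted from the separated molecules; unless something else is named they are given in electronic energy, in a conductor-like polarizable continuum model of water, at ωB97M-V/def2-TZVP//B3LYP-D3(BJ)/ma-def2-SVP (with p functions on hydrogen); the geometries were optimised in that medium too. On that footing the step has a barrier above the separated molecules, in electronic energy at ωB97M-V/def2-TZVP//B3LYP-D3(BJ)/ma-def2-SVP (with p functions on hydrogen) in a conductor-like polarizable continuum model of water that comes to 5.4 kcal/mol.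

What happens to this figure once the vibrations enter at their zero point? The calculation reports a barrier above the separated molecules, in electronic energy with zero-point energy at ωB97M-V/def2-TZVP//B3LYP-D3(BJ)/ma-def2-SVP (with p functions on hydrogen) in a conductor-like polarizable continuum model of water that comes to 3.8 kcal/mol.

And what do the thermal terms of the enthalpy bring? The step shows a barrier above the separated molecules, in enthalpy at ωB97M-V/def2-TZVP//B3LYP-D3(BJ)/ma-def2-SVP (with p functions on hydrogen) in a conductor-like polarizable continuum model of water that comes to 2.6 kcal/mol.

Free energy is the next kind to ask about, with every vibration treated as harmonic. Where does the saddle point stand now? Next comes a barrier above the separated molecules, in free energy (harmonic, 1 atm) at ωB97M-V/def2-TZVP//B3LYP-D3(BJ)/ma-def2-SVP (with p functions on hydrogen) in a conductor-like polarizable continuum model of water that comes to 13.4 kcal/mol.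

Soft vibrations can be handled another way. The treatment of low modes after Grimme gives each vibration an entropy between that of a harmonic oscillator and that of a free rotor, closer to the rotor the softer the vibration, while zero-point energy and enthalpy stay harmonic. That treatment brings a barrier above the separated molecules, in free energy (low modes after Grimme, 1 atm) at ωB97M-V/def2-TZVP//B3LYP-D3(BJ)/ma-def2-SVP (with p functions on hydrogen) in a conductor-like polarizable continuum model of water that comes to 13.8 kcal/mol.

The standard state comes next. Which figure belongs to a molar reference? With harmonic vibrations, the calculation arrives at a barrier above the separated molecules, in free energy (harmonic, 1 M) at ωB97M-V/def2-TZVP//B3LYP-D3(BJ)/ma-def2-SVP (with p functions on hydrogen) in a conductor-like polarizable continuum model of water that comes to 11.5 kcal/mol. Its companion with the softened low modes is a barrier above the separated molecules, in free energy (low modes after Grimme, 1 M) at ωB97M-V/def2-TZVP//B3LYP-D3(BJ)/ma-def2-SVP (with p functions on hydrogen) in a conductor-like polarizable continuum model of water that comes to 11.9 kcal/mol.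

Where does the step lead?

The path has a reaction energy of 3.4 kcal/mol between the minima at the two ends of the path, in electronic energy at B3LYP-D3(BJ)/ma-def2-SVP (with p functions on hydrogen) in a conductor-like polarizable continuum model of water.

The same path has a reaction energy of 0.6 kcal/mol between the minima at the two ends of the path, in electronic energy at ωB97M-V/def2-TZVP//B3LYP-D3(BJ)/ma-def2-SVP (with p functions on hydrogen) in a conductor-like polarizable continuum model of water.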